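The 4-cyanophenyl member and the 2-methoxyphenyl member are drawn as `[CH2:7]=[O+:3][O-:4].N#Cc1ccc([CH:2]=[CH2:6])cc1>>N#Cc1ccc([C@H:2]2[O:4][O:3][CH2:7][CH2:6]2)cc1` and `[CH2:7]=[O+:3][O-:4].COc1ccccc1[CH:2]=[CH2:6]>>COc1ccccc1[C@@H:2]1[O:4][O:3][CH2:7][CH2:6]1`. The pair shown is made of two reactions of a single class: from left to right as drawn, a 1,3-dipolar cycloaddition of a carbonyl oxide to an alkene each time.

The single change between the two structures is the aryl group on C2: a 4-cyanophenyl group in the 4-cyanophenyl member, a 2-methoxyphenyl group in the 2-methoxyphenyl member. In the 4-cyanophenyl member the cyano group stands on the ring carbon opposite the one bonded to C2; in the 2-methoxyphenyl member the methoxy group stands on the ring carbon adjacent to that one. The left-hand side of each reaction holds two molecules: the carbonyl oxide, with C7 doubly bonded to O3, a positive formal charge on O3 and a negative one on O4, and an alkene with a double bond between C2 and the terminal methylene carbon C6. The right-hand side holds one molecule, with a five-membered ring running C2, O4, O3, C7, C6. C7-C6 and O4-C2 are new bonds. C7-O3 drops to a single bond, C6-C2 drops to a single bond, and the two formal charges are gone. C2 is one of the atoms whose bonds change: the changed group stands directly on such an atom on each side, with the cyano and methoxy groups further off on its ring.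

For both members the reaction energy is taken between the separate, relaxed molecules of the two sides, right-hand side less left-hand side; the level B3LYP-D3(BJ)/def2-SVP and electronic energy are common to the four reaction energies; which member has the lower, that is the more negative, reaction energy is said only for differences above 1.0 kcal/mol; the structures of reactants and products were optimised once, in the gas phase, and both media use them. The 4-cyanophenyl member has a reaction energy of -65.8 kcal/mol in the gas phase, the 2-methoxyphenyl member one of -67.7 kcal/mol: the 2-methoxyphenyl member is lower in reaction energy by 1.9 kcal/mol. The 4-cyanophenyl member's reaction energy in a conductor-like polarizable continuum model of toluene amounts to -63.4 kcal/mol, the 2-methoxyphenyl member's to -65.1 kcal/mol; the two differ by 1.7 kcal/mol, with the 2-methoxyphenyl member the lower. The 2-methoxyphenyl member's reaction energy less the 4-cyanophenyl member's equals the energy of an exchange on paper, in which the 2-methoxyphenyl member's reaction runs forwards and the 4-cyanophenyl member's backwards. On going from the gas phase to the conductor-like model of toluene the reaction energy of the 4-cyanophenyl member shifts by +2.4 kcal/mol, the one of the 2-methoxyphenyl member by +2.6 kcal/mol; the difference was -1.9 kcal/mol and becomes -1.7 kcal/mol: a change of 0.2 kcal/mol. For this class the count runs over 196 pairs, which draw on 175 reactions: this change of medium shifts a reaction energy by 2.3 kcal/mol and the difference within a pair by 0.3 kcal/mol, median sizes; in eight pairs out of ten the difference changes by at most 0.6 kcal/mol; ranking is possible in the gas phase for 136 pairs: in the conductor-like model of toluene the ranking comes out the same in 130, opposite in none, too close to call in 6; this pair is part of that count. If the pair is a new one of this class, estimate the difference in the conductor-like model of toluene by the one in the gas phase; eight times out of ten the two lie within 0.6 kcal/mol; in 130 of the 136 ranked pairs the lower member stays the same; single reaction energies are shifted at least twice as much, 2.3 kcal/mol against 0.3 kcal/mol in the median; the counts compare one setting with the other and give no verdict on the continuum model. Held against that rule, this pair's difference changes by 0.2 kcal/mol, within the rule's 0.6 kcal/mol; the 2-methoxyphenyl member stays the lower member, in the gas phase and in the conductor-like model of toluene.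

How often such an estimate holds was counted on some computed cases of the class; for further cases it may hold less often.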